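Notes on one fragmentation step, `N[C:8](O)(/[CH:2]=[CH:9]\[CH3:6])[CH2:5]O>>N/[C:8](O)=[CH:2]\[CH:9]=[CH2:6].O[CH3:5]`.

Reading the reactant `[CH3:6]/[CH:9]=[CH:2]\[C:8](N)(O)[CH2:5]O` as drawn: C8 is a saturated carbon bearing an amino group, a hydroxyl group, the hydroxymethyl carbon C5 and the alkene carbon C2. C2 is doubly bonded to C9, and C9 carries the methyl carbon C6, one of whose hydrogens is H6. C5 has its own hydroxyl group. The alkene is drawn cis, which puts the methyl group and C8 on the same side of the double bond.

Now the products, `[CH2:6]=[CH:9]/[CH:2]=[C:8](\N)O` and `[CH3:5]O`. C8-C5 breaks. C6-H6 breaks and C5-H6 forms, so the hydroxymethyl group leaves with H6 as methanol. In what remains, C6-C9 rises to a double bond, C2-C9 drops to a single bond, and C8-C2 rises to a double bond. The six reacting atoms H6, C6, C9, C2, C8 and C5 form a ring at the transition state.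

What would one expect from the structures alone? The forecaster reasoned that the amino and hydroxyl groups on C8 should stabilise a cation-like centre there as the bond to C5 loosens, and that this should bring the barrier down. It reasoned that the hydroxyl group on C5 should add little stabilisation of its own. The forecaster argued that negative character building on C6 should spread over the allyl unit, so that the loss of H6 from C6 should be further along than its attachment to C5. The forecaster pictured H6 sitting nearer C5 than C6. Against the donor help, it reasoned that breaking a carbon-carbon bond and a carbon-hydrogen bond in one motion should stay costly.

Geometry of the saddle point next. The calculation gives C5-H6 at 1.68 Å and C6-H6 at 1.23 Å and C8-C5 at 2.64 Å at the transition state. On the forming bond to hydrogen: the forecast of 1.38 Å for C5-H6 came out 0.30 Å too short. On the breaking bond to hydrogen: the forecast of 1.46 Å for C6-H6 came out 0.23 Å too long.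

How far has each bond come? A convention for this: bond orders are Wiberg bond orders in the IAO basis and charges are IAO charges, at B3LYP-D3(BJ)/def2-SVP on the data set's geometries. For the carbon-carbon bond, C8-C5 has made 72% of its change in bond order at the transition state. For the two bonds to H6, C5-H6 has made 29% of its change in bond order, and C6-H6 has made 31% of its change in bond order. Setting the carbon-carbon bond beside the hydrogen transfer: at the transition state, C8-C5 is further along than C5-H6, and at the transition state, C6-H6 is less advanced than C8-C5. On the two bonds to H6: the blind forecast that C6-H6 would be further along than C5-H6 at the transition state stays open: the calculation does not settle it. Over all three, on average the three forming and breaking bonds stand at 44% of their change in bond order at the transition state, and the saddle point is central.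

Where does the charge sit in that picture? The calculation puts 0.33 e on C8 at the transition state and -0.26 e on C5. The hydrogen end shows -0.40 e on C6 and 0.14 e on H6. The backbone of the ring shows a C8-C2 bond order of 1.29, a C2-C9 bond order of 1.54 and a C6-C9 bond order of 1.22.

Only now the energies. Convention for these notes: energies are given in electronic energy at B3LYP-D3/TZVP in the gas phase, unless something else is named, and a barrier is counted from the reactant as the data set optimised it on its own. The RGD1 data set reports no path followed from this saddle point at a DFT level; it assigned the saddle point to this reaction with a trained classifier; the energies, at B3LYP-D3/TZVP, are the set's own, and the bond orders and charges are ours, at B3LYP-D3(BJ)/def2-SVP on the set's geometries. The calculation gives a barrier of 63.5 kcal/mol in electronic energy at B3LYP-D3/TZVP in the gas phase (above the reactant as the data set optimised it on its own). On the height: the blind forecast of 48.0 kcal/mol for the barrier in electronic energy at B3LYP-D3/TZVP in the gas phase (above the reactant as the data set optimised it on its own) came out 15.5 kcal/mol too low. Comparing the two sides, the calculation gives a 14.8 kcal/mol reaction energy in electronic energy at B3LYP-D3/TZVP in the gas phase (between the molecules of the two sides, each as the data set optimised it on its own). For the way back, diene plus methanol, it gives a reverse barrier of 48.7 kcal/mol in electronic energy at B3LYP-D3/TZVP in the gas phase (above the separate products, each as the data set optimised it on its own).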